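In `COC[C:4]1=[CH:9][CH2:6][N:5]=[N:3][C@H:2]1c1ccccc1>>COC/[C:4]([CH:9]=[CH2:6])=[CH:2]\c1ccccc1.[N:5]#[N:3]`, the bonds that have to break are C6-N5 and C2-N3, and the remaining changes fall on bonds that already exist: C6-C9, C4-C2, N3-N5 and C9-C4. The step drawn here, read from left to right, is a retro-Diels-Alder loss of dinitrogen from a 3,6-dihydropyridazine to a diene. The reactant `COC[C:4]1=[CH:9][CH2:6][N:5]=[N:3][C@H:2]1c1ccccc1` contains a six-membered ring of four carbons and two nitrogens, read around as C4, C9, C6, N5, N3 and C2. C4 and C9 share the ring's carbon-carbon double bond, and N3 and N5 share its nitrogen-nitrogen double bond. The two saturated ring carbons, C6 and C2, link these double bonds on either side. C6 is a methylene carbon, bonded to C9 and N5. C2 is the stereocentre as drawn: it is bonded to N3 and C4 and bears one hydrogen and the phenyl group. C4 bears the methoxymethyl group, and C9 bears one hydrogen. Neither nitrogen carries a substituent. As C6-N5 and C2-N3 break, N3 and N5 leave as dinitrogen, `N#N`, joined by a triple bond. The open-chain diene `[CH2:6]=[CH:9]/[C:4](=[CH:2]/c1ccccc1)COC` remains: C6-C9 rises to a double bond, C4-C2 rises to a double bond, and C9-C4 drops to a single bond. C6 is now a terminal methylene, and C2 is no longer a stereocentre; it bears its hydrogen and the phenyl group, drawn cis to the methoxymethyl group across C4-C2. Geometries from B3LYP-D3(BJ)/def2-SVP; on them electronic energies in the gas phase, barriers from the reactant at its lowest located minimum. This step's barrier is 10.2 kcal/mol at M06-2X/def2-TZVP and 11.6 kcal/mol at ωB97M-V/def2-TZVP: it moves by +1.4 kcal/mol. Of its class 326 steps are computed alike: for them that move has a median of +1.1 kcal/mol, and eight of ten lie between +0.9 kcal/mol and +1.5 kcal/mol: this step lies inside that span. Add the class's median to a barrier at M06-2X/def2-TZVP: in eight of ten or more of these steps the sum lay within 0.4 kcal/mol of the barrier at ωB97M-V/def2-TZVP; on a next step of the class allow for as much. On this step itself 10.2 kcal/mol with the median added gives 11.3 kcal/mol, 0.3 kcal/mol from the 11.6 kcal/mol at ωB97M-V/def2-TZVP: within that allowance.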